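`COC(=O)[CH:1]=[N+:9]=[N-:6].FC(F)(F)[N:3]=[CH2:7]`

The ring of atoms in which the bonds change has five members at the saddle point, C1, N9, N6, N3 and C7, and they can be picked straight out of the reaction as drawn: `COC(=O)[CH:1]=[N+:9]=[N-:6].FC(F)(F)[N:3]=[CH2:7]>>COC(=O)[C@H:1]1[N:9]=[N:6][N:3](C(F)(F)F)[CH2:7]1`. As drawn, from left to right, this step is a 1,3-dipolar cycloaddition of a diazo compound to an imine.

The left-hand partner, `COC(=O)[CH:1]=[N+:9]=[N-:6]`, is the diazo compound. Its chain of three atoms runs C1, N9, N6: a double bond joins C1 to N9, another joins N9 to N6, and the formal charges are plus on N9 and minus on N6. C1 carries one hydrogen and a methyl ester group, with the carbonyl carbon of the ester attached directly to C1. N6 is the bare end of the chain and carries nothing else.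

The other partner, `[CH2:7]=[N:3]C(F)(F)F`, is the imine. Its double bond joins C7 to N3. C7 is a methylene end, with two hydrogens and no other group. N3 carries a trifluoromethyl group, with three fluorines on the carbon attached to that nitrogen.

Now pair the ends. C1 of the diazo compound meets C7 of the imine, and the new bond C1-C7 forms. N6 meets N3, and the new bond N6-N3 forms. C1-N9 drops to a single bond, and so does C7-N3. N9 and N6 are joined by a double bond in both drawings, and the product carries no formal charges. Nothing leaves: every atom of both partners is in the product.

The product, `COC(=O)[C@@H:1]1[CH2:7][N:3](C(F)(F)F)[N:6]=[N:9]1`, is a five-membered ring of two carbons and three nitrogens in a row. Going around it, the order is C1, N9, N6, N3, C7 and back to C1. The diazo compound brings three of these ring atoms and the imine brings two. The ester group now sits on the ring carbon C1, beside N9 and C7. The trifluoromethyl group sits on the ring nitrogen N3, beside N6 and C7. C7 remains a methylene, now between C1 and N3.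

How far have the two new bonds come when the path crosses its saddle point?

Counted from the complex of the two partners, the energies are electronic, at B3LYP-D3(BJ)/def2-SVP in the gas phase; how far a bond has come is measured by the share made of its change in Wiberg bond order from end to end of the path. 19.5 kcal/mol up to the saddle point, -10.1 kcal/mol from end to end of the path. The saddle point in numbers: C1-C7 1.97 Å (bond order 0.51) and N6-N3 2.33 Å (bond order 0.24). 37%: so far, on the mean, the two forming bonds have come at the saddle point; over 53 steps of the class, computed alike, the median is 37%, and the middle eight tenths run from 33% to 41%: this step lies inside that span. Halved at the median of their reaction energies, -14.6 kcal/mol, these steps show a median of 34% at the saddle points of the more downhill half and of 40% in the other half: in this class the bonds have come less far at the saddle points of the more downhill steps; this step is of the less downhill half. Its class beside two others computed alike, in the order of their median reaction energies; each gives that median and the median of how far the bonds have come at the saddle points: 97 steps of the kind a gas-phase shift of a hydrogen from oxygen to silicon within the Lewis adduct of a silylene with a single water or alcohol molecule, the second half of the insertion into the O-H bond: -55.3 kcal/mol, 60%; this step's own class, 53 steps: -14.6 kcal/mol, 37%; 701 steps of the kind an electrocyclic ring opening of a cyclobutenone to a vinylketene: -1.1 kcal/mol, 59%. Over the steps of this step's class the bond in C1-C7's place is the further along at the saddle point in 60 of every 100, the one in N6-N3's place in 0; in 40 the two are level or no call can be made; in this step C1-C7 is the further along. On a next step of this step's class allow for 4 points to either side of the class's median: eight of ten or more of its steps lie within that; less far the more downhill that next step is.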